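For the step `CC(=O)/[C:4](=[CH:5]/[C:7](C)=[N:2]/C)[CH3:1]>>CC(=O)[C:4](/[CH:5]=[C:7](/C)[NH:2]C)=[CH2:1]`, how high is the barrier, and how does that number depend on the kind of energy and the level of theory?

As drawn, C1 is a methyl carbon on C4, and C4 also bears the acetyl group. C5 carries one hydrogen and links C4 to C7. C7 bears a methyl group and is doubly bonded to N2, which carries a methyl group of its own. The hydrogen H1 must pass from C1 to N2, so the H1-C1 bond breaks and the H1-N2 bond forms. In the same step, C1-C4 rises to a double bond, C4-C5 drops to a single bond, C5-C7 rises to a double bond and C7-N2 drops to a single bond.

As drawn, from left to right, this step is a [1,5] sigmatropic shift of hydrogen from a methyl group, cis to the imine carbon and facing the lone pair of nitrogen, to the nitrogen of a 1-azadiene, giving a dienamine.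

The forecaster pictured a tight cyclic transition state with the hydrogen shared between carbon and nitrogen. It reasoned that the lone pair of N2 and the polarity of C7-N2 should ease the growth of the H1-N2 bond. It thought that the conjugated acetyl group should activate the methyl hydrogens. It expected a barrier below that of a plain diene. The forecaster judged that the reactant should gain from linear conjugation running from the carbonyl group to N2. It expected the product to pay with a terminal methylene and cross-conjugation. It reasoned, mistakenly, that the enamine nitrogen should give some stabilisation back through the acetyl group, when in fact the nitrogen donates to C5 and C1, not into that cross-conjugated group on C4. It concluded that the imine form should remain the more stable one and that the product should lie above the reactant.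

Unless something else is named, barriers are counted from the minimum at the reactant end of the path and given in electronic energy, in the gas phase, at ωB97M-V/def2-TZVP//B3LYP-D3(BJ)/def2-SVP. The calculation gives a 28.3 kcal/mol barrier at ωB97M-V/def2-TZVP//B3LYP-D3(BJ)/def2-SVP in the gas phase, in electronic energy, above the minimum at the reactant end of the path. The blind forecast of 31.0 kcal/mol for the barrier in electronic energy above the minimum at the reactant end of the path at ωB97M-V/def2-TZVP//B3LYP-D3(BJ)/def2-SVP in the gas phase came out 2.7 kcal/mol too high.

The kinds of energy come next, beginning with a 25.7 kcal/mol barrier at ωB97M-V/def2-TZVP//B3LYP-D3(BJ)/def2-SVP in the gas phase, in electronic energy with zero-point energy, above the minimum at the reactant end of the path. The saddle point then shows a 25.0 kcal/mol barrier at ωB97M-V/def2-TZVP//B3LYP-D3(BJ)/def2-SVP in the gas phase, in enthalpy, above the minimum at the reactant end of the path. Free energy brings a 27.1 kcal/mol barrier at ωB97M-V/def2-TZVP//B3LYP-D3(BJ)/def2-SVP in the gas phase, in free energy (harmonic, 1 atm), above the minimum at the reactant end of the path. The treatment of low modes brings a 26.6 kcal/mol barrier at ωB97M-V/def2-TZVP//B3LYP-D3(BJ)/def2-SVP in the gas phase, in free energy (low modes after Grimme, 1 atm), above the minimum at the reactant end of the path.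

The standard state of a free energy for dissolved species is the reference concentration at which each species is taken to stand. Changing the standard state gives a 27.1 kcal/mol barrier at ωB97M-V/def2-TZVP//B3LYP-D3(BJ)/def2-SVP in the gas phase, in free energy (harmonic, 1 M), above the minimum at the reactant end of the path. With the low modes treated likewise, the figure is a 26.6 kcal/mol barrier at ωB97M-V/def2-TZVP//B3LYP-D3(BJ)/def2-SVP in the gas phase, in free energy (low modes after Grimme, 1 M), above the minimum at the reactant end of the path.

The level of theory is the remaining variable. Keeping the structures of the saddle point and of the minima on both sides as B3LYP-D3(BJ)/def2-SVP gave them, the barrier in electronic energy above the minimum at the reactant end of the path in the gas phase is 23.9 kcal/mol at B3LYP-D3(BJ)/def2-SVP, 27.7 kcal/mol at M06-2X/def2-TZVP, 27.1 kcal/mol at ωB97X-D/6-311+G(d,p), 27.3 kcal/mol at ωB97X-D/def2-TZVP and 28.3 kcal/mol at ωB97M-V/def2-TZVP. Set against the geometry's own level, from B3LYP-D3(BJ)/def2-SVP to M06-2X/def2-TZVP//B3LYP-D3(BJ)/def2-SVP the barrier, counted from the minimum at the reactant end of the path, rises by 3.8 kcal/mol; both barriers are in electronic energy in the gas phase. For the first of the range-separated entries, from B3LYP-D3(BJ)/def2-SVP to ωB97X-D/6-311+G(d,p)//B3LYP-D3(BJ)/def2-SVP the barrier, counted from the minimum at the reactant end of the path, rises by 3.2 kcal/mol; both barriers are in electronic energy in the gas phase. From B3LYP-D3(BJ)/def2-SVP to ωB97X-D/def2-TZVP//B3LYP-D3(BJ)/def2-SVP the barrier, counted from the minimum at the reactant end of the path, rises by 3.4 kcal/mol; both barriers are in electronic energy in the gas phase.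

What remains is where the step leads. The geometry's own level has a 2.1 kcal/mol reaction energy at B3LYP-D3(BJ)/def2-SVP in the gas phase, in electronic energy, between the minima at the two ends of the path. The step shows a 2.8 kcal/mol reaction energy at ωB97M-V/def2-TZVP//B3LYP-D3(BJ)/def2-SVP in the gas phase, in electronic energy, between the minima at the two ends of the path. The blind forecast of 5.0 kcal/mol for the reaction energy in electronic energy between the minima at the two ends of the path at ωB97M-V/def2-TZVP//B3LYP-D3(BJ)/def2-SVP in the gas phase came out 2.2 kcal/mol too high.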